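Read as drawn, the azide `COC[N:1]=[N+:6]=[N-:3]` carries a methoxymethyl group on N1, with N6 in the middle and N3 as the bare terminal nitrogen. The alkyne `c1coc(C[C:2]#[CH:9])n1` has a methylene group on C2, and that methylene links to an oxazole ring at the ring carbon between oxygen and nitrogen. C9 carries only a hydrogen.

Two orientations are open to this pair. One, drawn as `COC[N:1]=[N+:6]=[N-:3].c1coc(C[C:2]#[CH:9])n1>>COC[n:1]1[n:6][n:3][cH:9][c:2]1Cc1ncco1`, forms N1-C2 and N3-C9 and leads to `COCn1nncc1Cc1ncco1`: the substituted carbon meets the substituted nitrogen. The other, drawn as `COC[N:1]=[N+:6]=[N-:3].c1coc(C[C:2]#[CH:9])n1>>COC[n:1]1[n:6][n:3][c:2](Cc2ncco2)[cH:9]1`, forms N1-C9 and N3-C2 and leads to `COCn1cc(Cc2ncco2)nn1`: the substituted carbon meets the terminal nitrogen. Both products hold a five-membered ring of three nitrogens and two carbons. They differ in where the oxazole-bearing methylene group stands: next to the ring nitrogen with the methoxymethyl group in `COCn1nncc1Cc1ncco1`, and across the ring from it in `COCn1cc(Cc2ncco2)nn1`.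

From these structures alone, the forecaster reasoned that neither partner was strongly polarized. It reasoned that the alkyne offered no conjugating or withdrawing group directly on the triple bond, and that the methoxymethyl group would exert little directing effect. The forecaster expected that the electronic difference between the two paths would be small. The forecaster argued that the path with the substituted carbon at the substituted nitrogen would bring the two substituents together at adjacent ring positions. It reasoned that the other path would set them across the ring from each other and relieve that contact. The forecaster expected that the substituted carbon at terminal nitrogen path would have the lower barrier, and that this contact would supply the gap.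

Unless the sentence names something else, read every energy as electronic energy at ωB97M-V/def2-TZVP on geometries from B3LYP-D3(BJ)/def2-SVP in the gas phase and every barrier as measured from the separated molecules. Now the ordering of the two barriers. The blind forecast that the substituted carbon at terminal nitrogen path would have the lower barrier does not hold: the barrier in electronic energy above the separated molecules at ωB97M-V/def2-TZVP//B3LYP-D3(BJ)/def2-SVP in the gas phase on the substituted carbon at terminal nitrogen path, 18.8 kcal/mol, is higher than that on the substituted carbon at substituted nitrogen path, 17.1 kcal/mol. The blind forecast of 1.2 kcal/mol for the gap by which the substituted carbon at terminal nitrogen path would lie below the other, both barriers taken in electronic energy above the separated molecules at ωB97M-V/def2-TZVP//B3LYP-D3(BJ)/def2-SVP in the gas phase, came out 2.9 kcal/mol too large.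

The two saddle points can now be taken in turn. By bond order is meant the Wiberg bond order in the IAO basis, at B3LYP-D3(BJ)/def2-SVP. Along the path that joins N1 to C2, N1-C2 has made 21% of its change in bond order at the transition state of the substituted carbon at substituted nitrogen path, and N3-C9 has made 24% of its change in bond order. At the transition state of the substituted carbon at substituted nitrogen path, N3-C9 and N1-C2 are about equally far along. Along the path that joins N1 to C9, N1-C9 has made 23% of its change in bond order at the transition state of the substituted carbon at terminal nitrogen path, and N3-C2 has made 21% of its change in bond order. N1-C9 and N3-C2 are about equally far along at the transition state of the substituted carbon at terminal nitrogen path. Placed on the reaction coordinate, the transition state is early in both paths.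

Between the two saddle points, the barrier in electronic energy above the separated molecules at ωB97M-V/def2-TZVP//B3LYP-D3(BJ)/def2-SVP in the gas phase of the substituted carbon at substituted nitrogen path lies 1.7 kcal/mol below that of the substituted carbon at terminal nitrogen path. With that gap in hand, the substituted carbon at substituted nitrogen path is favoured over the substituted carbon at terminal nitrogen path, of the paths computed.

What distinguishes the two saddle points can be asked one quantity at a time. As for the forming bonds, the two paths are about the same in the mean share of their change in bond order that the two forming bonds have made and the synchronicity, all at the transition state. For the two ring products, the reaction energy in electronic energy between the separate, relaxed molecules of the two sides at ωB97M-V/def2-TZVP//B3LYP-D3(BJ)/def2-SVP in the gas phase on the substituted carbon at terminal nitrogen path, -76.9 kcal/mol, and that on the substituted carbon at substituted nitrogen path, -76.9 kcal/mol, are about the same. Turning to the level that supplied the geometries, the barrier in electronic energy above the separated molecules at B3LYP-D3(BJ)/def2-SVP in the gas phase on the substituted carbon at terminal nitrogen path, 13.2 kcal/mol, is higher than that on the substituted carbon at substituted nitrogen path, 10.5 kcal/mol.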